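`CC[S:7]([CH2:6][CH3:3])=[N:8]C(=O)c1ccncc1`

Sulfur S7 bears two ethyl groups and a doubly bonded nitrogen, N8, and N8 bears an acyl group whose carbonyl carbon is joined to a pyridine ring: `CC[S:7]([CH2:6][CH3:3])=[N:8]C(=O)c1ccncc1>>[CH2:3]=[CH2:6].CC[S:7][NH:8]C(=O)c1ccncc1`. As drawn, from left to right, this step is a syn elimination of a sulfilimine over five centres, the nitrogen taking the beta hydrogen, giving an alkene and a sulfenamide. The five centres of the step are N8, S7, C6, C3 and H3. C6 is the methylene carbon of one ethyl group, bonded to S7, and C3 is the methyl carbon of that group, carrying H3 and two further hydrogens. Beside C6, S7 holds the second ethyl group. In the reactant, N8 carries no hydrogen; its two neighbours are S7 and the carbonyl carbon. The pyridine ring has six atoms, one of them nitrogen, and the carbonyl carbon is attached at the ring carbon opposite that nitrogen. The product side has two separate molecules. One is ethene, made of C3 and C6 with two hydrogens on each carbon. The other is the sulfenamide, in which an ethyl group sits on S7, and N8 bears S7, the former H3 and the acyl group. H3 passes from C3 to N8: H3-C3 breaks and H3-N8 forms. C6-S7 breaks as well, and C3-C6 rises to a double bond. The sulfur-nitrogen bond is drawn double in the reactant and single in the sulfenamide. A reaction energy is the difference between the separate, relaxed molecules of the two sides; both levels are run on one set of geometries, from B3LYP-D3(BJ)/def2-SVP; the energies are electronic, in the gas phase. For this step the calculation gives a reaction energy of 3.0 kcal/mol at B3LYP-D3(BJ)/def2-SVP and of 6.9 kcal/mol at ωB97M-V/def2-TZVP, a shift of +3.9 kcal/mol. Among the 95 steps counted for this class, the median shift is +4.6 kcal/mol, with eight of ten between +3.8 kcal/mol and +5.8 kcal/mol; this step is among those counted and lies inside that span. As to a further step of the class, add 4.6 kcal/mol to its reaction energy at B3LYP-D3(BJ)/def2-SVP to estimate the one at ωB97M-V/def2-TZVP, give or take 1.2 kcal/mol, that span's farthest reach from its median; what the margin covers is the shift's spread among the counted steps, not the error of either level. Worked on this step, 3.0 kcal/mol plus 4.6 kcal/mol makes 7.6 kcal/mol; at ωB97M-V/def2-TZVP the calculation gives 6.9 kcal/mol; the two values lie 0.7 kcal/mol apart, inside the margin; taken over unchanged, the value at B3LYP-D3(BJ)/def2-SVP would lie 3.9 kcal/mol from the one at ωB97M-V/def2-TZVP.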